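`c1ccc([C:1]#[N+:8][S-:3])cc1.c1ccc(C[C:7]#[CH:2])nc1`

Let us begin with what sits on the reacting atoms. C1 carries a phenyl ring and is joined through N8 to S3, and S3 bears the formal negative charge while N8 bears the positive one. On the alkyne, C2 is the terminal carbon and holds a hydrogen. C7 carries a methylene group, and that methylene joins a pyridine ring at the carbon beside the ring nitrogen. On the board we write `c1ccc([C:1]#[N+:8][S-:3])cc1.c1ccc(C[C:7]#[CH:2])nc1>>c1ccc(-[c:1]2[n:8][s:3][cH:2][c:7]2Cc2ccccn2)cc1`. Two bonds form, C1-C7 and S3-C2. The product holds a five-membered ring of three carbons, one nitrogen and one sulfur.

The step drawn here, read from left to right, is a 1,3-dipolar cycloaddition of a nitrile sulfide to an alkyne.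

What would we say from the structures alone? One would expect a dipole that bends easily, with a fragile nitrogen-sulfur linkage and a soft sulfur end. The forecaster reasoned that this should keep the barrier down. It thought the alkyne unactivated because the methylene spacer should insulate the pyridine ring. The forecaster judged that this would leave the barrier above that of an activated alkyne. The forecaster expected an added cost from the phenyl and pyridylmethyl groups ending up adjacent. For the overall change, the forecaster pictured a triple bond and an unstable dipole giving way to two new sigma bonds and an aromatic ring. It reasoned that a carbon-sulfur bond should release less energy than a carbon-oxygen bond would. The forecaster still expected a strongly downhill reaction.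

Now we fix our terms. The setting, unless another is named: electronic energy, ωB97M-V/def2-TZVP//B3LYP-D3(BJ)/def2-SVP, the gas phase, with a barrier measured from the separated molecules. For this step the calculation gives a barrier that comes to 9.4 kcal/mol in electronic energy above the separated molecules at ωB97M-V/def2-TZVP//B3LYP-D3(BJ)/def2-SVP in the gas phase. The blind forecast of 14.0 kcal/mol for the barrier in electronic energy above the separated molecules at ωB97M-V/def2-TZVP//B3LYP-D3(BJ)/def2-SVP in the gas phase lies 4.6 kcal/mol over the calculated value.

We can now walk through the kinds of energy. Zero-point energy is the vibrational energy that a molecule keeps even in its lowest vibrational state. With that term included, we arrive at a barrier that comes to 10.1 kcal/mol in electronic energy with zero-point energy above the separated molecules at ωB97M-V/def2-TZVP//B3LYP-D3(BJ)/def2-SVP in the gas phase. Our next entry on the board is a barrier that comes to 9.7 kcal/mol in enthalpy above the separated molecules at ωB97M-V/def2-TZVP//B3LYP-D3(BJ)/def2-SVP in the gas phase. Then we write a barrier that comes to 23.5 kcal/mol in free energy (harmonic, 1 atm) above the separated molecules at ωB97M-V/def2-TZVP//B3LYP-D3(BJ)/def2-SVP in the gas phase. Treating the low modes separately brings us to a barrier that comes to 24.2 kcal/mol in free energy (low modes after Grimme, 1 atm) above the separated molecules at ωB97M-V/def2-TZVP//B3LYP-D3(BJ)/def2-SVP in the gas phase. The change of standard state gives us a barrier that comes to 21.6 kcal/mol in free energy (harmonic, 1 M) above the separated molecules at ωB97M-V/def2-TZVP//B3LYP-D3(BJ)/def2-SVP in the gas phase and a barrier that comes to 22.3 kcal/mol in free energy (low modes after Grimme, 1 M) above the separated molecules at ωB97M-V/def2-TZVP//B3LYP-D3(BJ)/def2-SVP in the gas phase.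

Where does the count begin? So far it has begun at the separated molecules. The other starting point is the minimum at the reactant end of the path. From that minimum we read a barrier that comes to 19.2 kcal/mol in electronic energy above the complex of the two partners at ωB97M-V/def2-TZVP//B3LYP-D3(BJ)/def2-SVP in the gas phase. Beside it we write a barrier that comes to 21.4 kcal/mol in free energy (harmonic, 1 atm) above the complex of the two partners at ωB97M-V/def2-TZVP//B3LYP-D3(BJ)/def2-SVP in the gas phase.

That leaves the place where the step leads. The two sides show a reaction energy that comes to -85.4 kcal/mol in electronic energy between the separate, relaxed molecules of the two sides at ωB97M-V/def2-TZVP//B3LYP-D3(BJ)/def2-SVP in the gas phase. The blind forecast of -62.0 kcal/mol for the reaction energy in electronic energy between the separate, relaxed molecules of the two sides at ωB97M-V/def2-TZVP//B3LYP-D3(BJ)/def2-SVP in the gas phase lies 23.4 kcal/mol over the calculated value. The path shows a reaction energy that comes to -75.6 kcal/mol in electronic energy between the minima at the two ends of the path at ωB97M-V/def2-TZVP//B3LYP-D3(BJ)/def2-SVP in the gas phase. The geometry method shows a reaction energy that comes to -67.3 kcal/mol in electronic energy between the minima at the two ends of the path at B3LYP-D3(BJ)/def2-SVP in the gas phase.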